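Among the rearrangements of small cumulated systems, the case of `N=C=C(N)C(N)=O` deserves a close reading, and the drawn structures are the place to begin. With labels the reactant is `N=[C:9]=[C:4]([C:8](N)=O)[NH2:3]`. C4 carries three neighbours: the amino nitrogen N3, the amide carbon C8, and C9. C9 in turn is doubly bonded on one side to C4 and on the other to an unlabelled nitrogen that bears one hydrogen. C8 is the carbon of a primary amide group, with its own oxygen and its own amino group, neither of which takes part in the change. In the product, `[H]/N=[C:9](\[C:8](N)=O)[C-:4]=[NH2+:3]`, the amide group stands on C9. C4 is drawn with a negative formal charge and with a double bond to N3, which is drawn with a positive formal charge.

The bookkeeping is short. C8-C9 forms and C8-C4 breaks, so the amide carbon moves from one carbon to its neighbour. C4, C8 and C9 are the three reacting carbons, and the transition state holds them in a ring of three atoms. In the drawing, C4-N3 rises to a double bond and C4-C9 drops to a single bond.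

What the drawings leave open can be put as questions. Where along the path does the transition state lie? Do the bonds change in a single event or in separate ones? How high is the barrier for moving an amide group in this way?

Two conventions are needed for the walk along the path: bond orders are Wiberg bond orders in the IAO basis, and what follows is electronic energy at B3LYP-D3(BJ)/def2-SVP in the gas phase wherever nothing else is named, with each barrier counted from the minimum at the reactant end of the path.

The place to look is the amide carbon and its two distances, to the carbon it leaves and to the carbon it joins. The calculation finds that 26% into the stretch of the path in which the bonds change, the electronic energy at B3LYP-D3(BJ)/def2-SVP in the gas phase stands at 28.0 kcal/mol above the minimum at the reactant end of the path; C8-C9 is 2.15 Å long (bond order 0.08), C8-C4 is 1.66 Å long (0.79).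

The same two distances are the thing to watch at the top of the profile. There, 59% into that stretch the energy stands at 52.2 kcal/mol; C8-C9 is 1.88 Å long (bond order 0.42), C8-C4 is 2.02 Å long (0.35). On the location of the saddle point, the transition state comes at 59% of the stretch of the path in which the bonds change, and judged by how far the bond changes have come, the transition state is central. On the question of one event or several, along the path the bonds change in one stage. The calculation further locates the midpoints of the two bond changes: C8-C4 is half changed at 50% of the stretch of the path in which the bonds change, and C8-C9 is half changed at 62% of that stretch.

There remains the height of the climb. For the shift of the amide group the calculation gives a barrier of 52.2 kcal/mol in electronic energy above the minimum at the reactant end of the path at B3LYP-D3(BJ)/def2-SVP in the gas phase. A single-point treatment on the same geometries gives a barrier of 53.7 kcal/mol in electronic energy above the minimum at the reactant end of the path at ωB97M-V/def2-TZVP//B3LYP-D3(BJ)/def2-SVP in the gas phase.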